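Which groups sit on the reacting atoms in `N#CC[N:2]=[N+:1]=[N-:7].C/[CH:8]=[CH:3]/CO>>C[C@@H:8]1[N:7]=[N:1][N:2](CC#N)[C@H:3]1CO`? In the azide, N2 carries a methylene group, and that methylene bears the cyano group. N1 is the central nitrogen, drawn with the positive formal charge, and N7 is the terminal nitrogen, drawn with the negative one and bearing no substituent. In the alkene, C3 carries a hydroxymethyl group and one hydrogen, and C8 carries a methyl group and one hydrogen. The methyl and hydroxymethyl groups are drawn trans across C3-C8.

Which atoms end up joined to which? In the product N2 is bonded to C3, and N7 is bonded to C8. So the nitrogen with the cyano-bearing methylene ends up next to the carbon with the hydroxymethyl group, and the terminal nitrogen ends up on the carbon with the methyl group.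

What ring comes out? Going round the product from C3 leads through N2, N1, N7 and C8 and back to C3: a five-membered ring with three adjacent nitrogens. The cyano group and the hydroxyl group stand outside this ring, and no bond at them changes. C3 and C8 are stereocentres, each drawn with a defined configuration, and the product is drawn with no formal charge.

Which bonds change on the way? N2-C3 and N7-C8 are the two new bonds. N2-N1 drops to a single bond, and C3-C8 drops to a single bond. At the saddle point the reacting atoms form a ring of five atoms: N2, N1, N7, C8 and C3.

No structure was relaxed in a solvent: each number there rests on single points at the gas-phase geometries and is set against the gas phase; energies are electronic, at B3LYP-D3(BJ)/def2-SVP, the barrier counted from the complex of the two partners; 0.5 kcal/mol or less counts as about the same.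

The calculation gives the step a barrier of 19.7 kcal/mol in the gas phase.

In acetonitrile the conductor-like model lowers the barrier by 0.2 kcal/mol and SMD lowers it by 1.0 kcal/mol: the first counts as about the same as in the gas phase.

In toluene the conductor-like model lowers the barrier by 0.1 kcal/mol and SMD lowers it by 1.0 kcal/mol: the first counts as about the same as in the gas phase.

Between the two solvents in the conductor-like model the barrier differs by 0.1 kcal/mol, which counts as about the same.

The charges are IAO charges.

The labelled atoms are the azide nitrogens N2, N1 and N7 and the alkene carbons C3 and C8; at them N2-C3 and N7-C8 form, N2-N1 and C3-C8 drop to single bonds, and N1-N7 is drawn double on both sides of the arrow.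

The labelled atoms bear 0.28 e less charge, whatever its sign, at the transition state than at the reactant end of the path.

Of every 100 steps computed alike whose labelled atoms bear over 0.10 e less charge, signs aside, at the transition state, acetonitrile in the conductor-like model lowers the barrier in 31, leaves it about the same in 36 and raises it in 33: this step is one of the 36 with about the same barrier; in SMD acetonitrile lowers this step's barrier.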